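`CC(=O)[C:4](=O)[C:3](=[O:5])[NH:6]N`

Take N6-C4, C3-C4 and N6-C3, the bonds to be made and broken in `CC(=O)[C:4](=O)[C:3](=[O:5])[NH:6]N>>[O+:5]#[C-:3].CC(=O)[C:4](=O)[NH:6]N`. A carbon-nitrogen bond forms, a carbon-carbon bond breaks, a carbon-nitrogen bond breaks and a carbon-oxygen double bond becomes a triple bond: this pattern the step shares with the other members of its class, steps that start from one molecule, all from a public data set, all recomputed at one level. The class takes in which changing bonds share an atom and leaves out all else in a structure; in size the members go up to 10 non-hydrogen atoms.

What are you looking at? The reactant is a hydrazide at the end of a chain of three carbonyl groups in a row. An acetyl group stands on C4, C4 carries its own ketone oxygen, and C3 carries O5 and N6. N6 bears one hydrogen and an amino group. Which atom do the changing bonds share? Look at C3: in the reactant it has three neighbours, C4, O5 and N6. N6 and C4 both sit on C3, and they have no bond to each other. Now see what the step does to that arrangement. At the saddle point, C3, C4 and N6 make a three-membered ring, and O5 lies outside it. What do you have at the end? One molecule has become two. C3 keeps O5 alone, as carbon monoxide, drawn with a negative charge on C3 and a positive charge on O5. The new N6-C4 bond makes C4 the amide carbon of a shortened hydrazide, bearing N6, its oxygen and the acetyl group.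

One level throughout, B3LYP-D3(BJ)/def2-SVP, gas phase, geometries and harmonic frequencies included; in this class one molecule passes through the saddle point; each barrier is taken from the minimum at the reactant end of the path. At absolute zero the vibrations still hold energy, the zero-point energy; its change up to the saddle point corrects the electronic barrier. A correction of -2.2 kcal/mol leads from this step's barrier of 54.9 kcal/mol in electronic energy to 52.7 kcal/mol with zero-point energy. Among 61 steps of this class the correction runs from -3.6 kcal/mol to -2.3 kcal/mol in four cases of five, with -3.0 kcal/mol as its median; the step told here lies over that range. With only the electronic barrier of a further step in hand: take off 3.0 kcal/mol, keep 0.7 kcal/mol as margin; at least four of five counted steps lay inside. Here: 54.9 kcal/mol less 3.0 kcal/mol leaves 51.9 kcal/mol, against 52.7 kcal/mol computed: 0.8 kcal/mol apart, outside the margin.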